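`Clc1c[c:5]([N:3]=[N+:4]=[N-:9])[n:6]cn1`

Which bonds have to be made and broken between C5, N3, N4, N9 and N6 in `Clc1c[c:5]([N:3]=[N+:4]=[N-:9])[n:6]cn1>>Clc1c[c:5]2[n:3][n:4][n:9][n:6]2cn1`? The step drawn here, read from left to right, is an azide-tetrazole ring closure.

One bond forms as drawn, N6-N9, and none breaks. It joins the end of the azide chain to a nitrogen atom of the ring that carries the chain.

What is the reactant? It is a six-membered ring of four carbon atoms and two nitrogen atoms, with an azide group on C5 and a chlorine atom on the ring carbon two bonds away from C5. The azide group is the open chain N3, N4, N9: N3 is bonded to C5, N4 carries a formal positive charge and N9 a formal negative one. N6 is a ring nitrogen bonded directly to C5.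

What is the product? C5, N3, N4, N9 and N6 make a five-membered ring of one carbon atom and four nitrogen atoms, which shares C5 and N6 with the six-membered ring. The drawing carries no formal charges.

What happens at the atoms next to the new bond? C5-N3, a single bond in the reactant, gains double-bond character. N6, bonded to two ring atoms in the reactant, is bonded to three in the product.

Every barrier is taken from the reactant at its lowest located minimum; nothing was optimised in a solvent model: the gas-phase geometries are kept, and the energy in such a model is computed on them as they are; barriers are told in electronic energy, at B3LYP-D3(BJ)/def2-SVP. The barrier of this step is 22.3 kcal/mol in the gas phase, 21.8 kcal/mol in a conductor-like polarizable continuum model of toluene; that makes a shift of -0.5 kcal/mol. Across the 414 steps counted in this class, the median of the shifts is -0.6 kcal/mol, and -0.9 kcal/mol to -0.2 kcal/mol is the span of eight in ten; this step is one of the counted; it lies within that span. With a further step of the class in view, its barrier in the gas phase less 0.6 kcal/mol stands for the one in the conductor-like model of toluene, plus or minus 0.4 kcal/mol (so far does the span reach from its median); the margin is on the shift alone, not on how true the continuum model is; with 0.4 kcal/mol of margin on 0.6 kcal/mol, eight cases of ten share the sign of the shift, while its size runs from -0.9 kcal/mol to -0.2 kcal/mol. On the present step 22.3 kcal/mol less 0.6 kcal/mol comes out at 21.7 kcal/mol, while the conductor-like model of toluene gives 21.8 kcal/mol, so that 0.1 kcal/mol lies between the two, inside the margin; the barrier in the gas phase, left as it is, lies 0.5 kcal/mol from the value computed in the conductor-like model of toluene.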